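What the forecaster could see in this case was the drawing, the list of bonds that change, the level and the medium; what it could not see was any number of the calculation. The drawing is `CC(=O)[CH:9]=[N+:1]=[N-:2].FC(F)[C:5]#[CH:8]>>CC(=O)[C@@H:9]1[N:1]=[N:2][CH:8]=[C:5]1C(F)F`. As drawn, from left to right, this step is a 1,3-dipolar cycloaddition of a diazo compound to an alkyne. Partner A is `CC(=O)[CH:9]=[N+:1]=[N-:2]`, which bears N1, N2 and C9, and partner B is `[CH:8]#[C:5]C(F)F`, which bears C5 and C8.

C9 carries the acetyl group, and N2 is the terminal nitrogen of the diazo unit. C5 carries the difluoromethyl group, and C8 is the terminal carbon of the alkyne. Two bonds form, C9-C5 and N2-C8, and they close a ring of five atoms through C9, N1, N2, C8 and C5. In the drawn product C9-N1 drops to a single bond, and the triple bond C5-C8 drops to a double bond.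

The forecaster began with the barrier. It reasoned that the acetyl group on C9 would pull electron density out of the diazo unit and weaken the nucleophilic character of the dipole at carbon. The approach should then be less favourable than for a diazo compound with no acetyl group. It thought that the difluoromethyl group on C5 would withdraw electrons from the alkyne as well. Both partners would then be somewhat electron poor, and neither would lead as donor. The forecaster concluded that the barrier would stand above that of a well-matched pair of donor and acceptor.

For the geometry the forecaster expected the carbon-carbon bond to be the more developed of the two. It argued that C9 would remain the better nucleophile even with the acetyl group. N2-C8 should lag, and its separation should be the greater one. Both separations should be long beside the final single bonds. The forecaster expected a slight bend in the alkyne and a slight distortion of the dipole. The forecaster concluded that the transition state would stand early on the path.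

In the calculation, the path runs in one stage, and the saddle point carries a single imaginary frequency of 462i cm-1. C9-C5 makes up 58% of the stretching of the two forming bonds in the imaginary mode, and N2-C8 makes up 42% of the stretching of the two forming bonds in the imaginary mode. The optimised structure has C9-C5 at 2.22 Å at the transition state, and the forecast of 2.25 Å for C9-C5 is 0.03 Å longer than the calculated value and counts as a hit. For the nitrogen-carbon contact the same structure has N2-C8 at 2.24 Å, and the forecast of 2.45 Å for N2-C8 is 0.21 Å longer than the calculated value. The ring as drawn has C9-C5 at 1.49 Å at the product end of the path and N2-C8 at 1.42 Å.

Turning to energies, here the level is ωB97M-V/def2-TZVP//B3LYP-D3(BJ)/def2-SVP in the gas phase, energies are told in electronic energy and a barrier is measured from the separated molecules, save where something else is named. Across the whole step the calculation gives a -53.4 kcal/mol reaction energy at ωB97M-V/def2-TZVP//B3LYP-D3(BJ)/def2-SVP in the gas phase, in electronic energy, between the separate, relaxed molecules of the two sides. Reaching the saddle-point geometry has a price in each partner: the electronic distortion energy of partner A at B3LYP-D3(BJ)/def2-SVP in the gas phase, 20.0 kcal/mol, is larger than that of partner B, 10.4 kcal/mol. Against that price stands an electronic interaction energy of -19.2 kcal/mol between the two distorted partners at the transition state at B3LYP-D3(BJ)/def2-SVP in the gas phase. The level of the geometries gives a barrier of 11.3 kcal/mol at B3LYP-D3(BJ)/def2-SVP in the gas phase, in electronic energy, above the separated molecules. Under the convention above, the climb comes out as a barrier of 15.4 kcal/mol at ωB97M-V/def2-TZVP//B3LYP-D3(BJ)/def2-SVP in the gas phase, in electronic energy, above the separated molecules. The blind forecast of 19.0 kcal/mol for the barrier in electronic energy above the separated molecules at ωB97M-V/def2-TZVP//B3LYP-D3(BJ)/def2-SVP in the gas phase lies 3.6 kcal/mol over the calculated value.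

How far have the bonds come at that point? For this question, the bond orders are of Wiberg's kind, in the IAO basis and the charges are IAO charges, at B3LYP-D3(BJ)/def2-SVP. The bond order of C9-C5 at the transition state, 0.30, and that of N2-C8, 0.30, are about the same. The bonds present in the partners from the start stand at a bond order of 1.26 for C9-N1 at the transition state, a bond order of 2.53 for C5-C8 and a bond order of 2.29 for N1-N2. Charge moves between the two molecules as well: partner A has given up 0.09 e of charge at the transition state, and partner B has taken up 0.09 e of charge at the transition state. C9-C5 has covered 30% of the way to its product bond order at the transition state, and N2-C8 has covered 27% of the way to its product bond order. On average the two forming bonds stand at 28% of their change in bond order, with a synchronicity of 0.95 at the transition state. As to its position on the path, the blind forecast that the transition state would be early holds: the transition state is early.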